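We start with what sits on the reacting atoms in the step on the board, `c1ccc([N-:2][N+:5]#[CH:7])cc1.COC(=O)O[CH:6]=[CH2:8]>>COC(=O)O[C@@H:6]1[CH:7]=[N:5][N:2](c2ccccc2)[CH2:8]1`. In the left-hand molecule, N2 carries the phenyl ring, N5 stands between N2 and C7, and C7 bears one hydrogen. On the alkene, C6 carries the oxygen of the methyl carbonate group and C8 is a methylene end. The step drawn here, read from left to right, is a 1,3-dipolar cycloaddition of a nitrile imine to an alkene. Two bonds form, C7-C6 and N2-C8, and the product holds a five-membered ring of C6, C7, N5, N2 and C8. In the drawing, C6-C8 drops to a single bond and C7-N5 drops to a double bond.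

We take the saddle point and the minima on both sides as optimised at B3LYP-D3(BJ)/def2-SVP in gas phase. At that saddle point the reacting atoms form a ring of five atoms. The energies at B3LYP/def2-SVP and M06-2X/6-31G(d) are single points on those structures. How high is the climb at each of the three levels, and by how much do the numbers differ?

The setting, unless another is named: electronic energy, B3LYP-D3(BJ)/def2-SVP, the gas phase, with a barrier measured from the separated molecules. For the structures as optimised, the calculation finds a 3.8 kcal/mol barrier at B3LYP-D3(BJ)/def2-SVP in the gas phase, in electronic energy, above the separated molecules. Next on the board comes a 10.5 kcal/mol barrier at B3LYP/def2-SVP//B3LYP-D3(BJ)/def2-SVP in the gas phase, in electronic energy, above the separated molecules. We write beside it a 5.0 kcal/mol barrier at M06-2X/6-31G(d)//B3LYP-D3(BJ)/def2-SVP in the gas phase, in electronic energy, above the separated molecules.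

Now the whole step, from the two molecules on the left to the ring on the right. We begin with a -63.4 kcal/mol reaction energy at B3LYP-D3(BJ)/def2-SVP in the gas phase, in electronic energy, between the separate, relaxed molecules of the two sides. The next line carries a -56.9 kcal/mol reaction energy at B3LYP/def2-SVP//B3LYP-D3(BJ)/def2-SVP in the gas phase, in electronic energy, between the separate, relaxed molecules of the two sides. The remaining line carries a -71.2 kcal/mol reaction energy at M06-2X/6-31G(d)//B3LYP-D3(BJ)/def2-SVP in the gas phase, in electronic energy, between the separate, relaxed molecules of the two sides.

Back to the saddle point, and to the differences, level by level. With B3LYP-D3(BJ)/def2-SVP as the reference, B3LYP/def2-SVP//B3LYP-D3(BJ)/def2-SVP gives a barrier, counted from the separated molecules, that is 6.7 kcal/mol higher, in electronic energy in the gas phase. Turning to the remaining single point, with B3LYP-D3(BJ)/def2-SVP as the reference, M06-2X/6-31G(d)//B3LYP-D3(BJ)/def2-SVP gives a barrier, counted from the separated molecules, that is 1.2 kcal/mol higher, in electronic energy in the gas phase.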